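Start with the groups on the two ends of the chain in `Cl[CH2:6]/[CH:2]=[CH:1]\[CH:9]=[CH2:5]>>Cl/[CH:6]=[CH:2]/[CH:1]=[CH:9]\[CH3:5]`. The step drawn here, read from left to right, is a [1,5]-sigmatropic hydrogen shift. What do you see at C6? A chlorine atom, the chain carbon C2 and two hydrogens, one of them named H6. And at the other end? C5 is a bare methylene end, with two hydrogens of its own and a double bond to C9. Between these two ends lie C2, C1 and C9, each with one hydrogen, so the reactant is a chain of five carbons. C6 is saturated, and the two double bonds, C2 to C1 and C9 to C5, are joined by the single bond C1-C9. The double bond between C2 and C1 is drawn cis, with C6 and C9 on the same side.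

Which bonds have to change? H6 is the one atom that changes its partner: H6-C6 breaks and H6-C5 forms. The four carbon-carbon bonds of the chain change as well. C6-C2 rises to a double bond. C2-C1 drops to a single bond. C1-C9 rises to a double bond. C9-C5 drops to a single bond. Where is the chlorine in all this? It stays on C6, on both sides of the arrow.

What is new in the product? C5 is now a methyl end bearing three hydrogens, the former H6 among them, and C6 is a doubly bonded carbon bearing chlorine and one hydrogen. The new double bond C6-C2 is drawn trans, with chlorine and C1 on opposite sides, and the new double bond C1-C9 is drawn cis, with C2 and C5 on the same side.

In this class one molecule passes through the saddle point; level, geometries and harmonic frequencies: B3LYP-D3(BJ)/def2-SVP, gas phase; both barriers count from the reactant at its lowest located minimum. Zero-point energy is what a molecule's vibrations keep at absolute zero; a barrier takes in its change from starting point to saddle point. The barrier goes from 33.1 kcal/mol in electronic energy to 30.1 kcal/mol with zero-point energy: by -3.0 kcal/mol. 610 reactions of the class are counted: their median correction is -3.0 kcal/mol, and four of five run from -3.5 kcal/mol to -2.4 kcal/mol. What to try on a further reaction of the class: take off 3.0 kcal/mol, allow a margin of 0.6 kcal/mol; at least four cases in five stayed inside that. 33.1 kcal/mol less 3.0 kcal/mol leaves 30.1 kcal/mol; computed: 30.1 kcal/mol; the gap, 0.0 kcal/mol, lies inside the margin.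

How often such an estimate holds was counted on some computed cases of the class; for further cases it may hold less often.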